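Let us read `Clc1ccc([N:4]=[N+:3]=[N-:1])cc1.CS[C:2]#[C:7]C>>CS[c:2]1[n:1][n:3][n:4](-c2ccc(Cl)cc2)[c:7]1C` from the groups on its reacting atoms. N4 carries the para-chlorophenyl ring, N3 stands in the middle of the azide, and N1 is its terminal nitrogen. On the alkyne, C2 bears the methylthio group and C7 bears the methyl group. Two bonds form, N4-C7 and N1-C2. The product as drawn has a five-membered ring of three nitrogens and two carbons.

The step drawn here, read from left to right, is a 1,3-dipolar cycloaddition of an azide to an alkyne.

We have a blind forecast on the board as well. The forecaster reasoned that the para-chlorophenyl ring would lower the empty orbital of the azide. It reasoned that the sulfur would raise the filled orbital of the triple bond and place extra density on C7. It thought that N1 would carry the larger coefficient in the empty orbital. The natural pairing would then be N1 with C7. The forecaster judged the drawn pairing of N1 with C2 to be mismatched. It expected a barrier with no relief relative to a plain internal alkyne. It also expected a cost from lost conjugation in the bending azide. For the energy of the whole step, the forecaster reasoned that a carbon-carbon pi bond and the cumulated azide pi system would be traded for two sigma bonds and an aromatic ring. It expected a strongly exothermic step, with some added conjugative stabilisation from the sulfur and aryl groups.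

Now we need a convention for the board: energies are given in electronic energy at ωB97M-V/def2-TZVP//B3LYP-D3(BJ)/def2-SVP in the gas phase and a barrier is counted from the separated molecules, unless something else is named. For the climb to the saddle point we write a barrier that comes to 19.9 kcal/mol above the separated molecules, in electronic energy at ωB97M-V/def2-TZVP//B3LYP-D3(BJ)/def2-SVP in the gas phase. The blind forecast of 26.0 kcal/mol for the barrier in electronic energy above the separated molecules at ωB97M-V/def2-TZVP//B3LYP-D3(BJ)/def2-SVP in the gas phase lies 6.1 kcal/mol over the calculated value.

Let us go through the kinds of energy in turn. Zero-point energy brings a barrier that comes to 20.6 kcal/mol above the separated molecules, in electronic energy with zero-point energy at ωB97M-V/def2-TZVP//B3LYP-D3(BJ)/def2-SVP in the gas phase. At B3LYP-D3(BJ)/def2-SVP in the gas phase, electronic energy with zero-point energy in place of electronic energy moves the barrier, counted from the separated molecules, by 0.7 kcal/mol: the two values count as about the same.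

The enthalpy of activation is the heat content of the saddle point minus that of the separated molecules, with zero-point and thermal motion counted in. For our step we write a barrier that comes to 20.1 kcal/mol above the separated molecules, in enthalpy at ωB97M-V/def2-TZVP//B3LYP-D3(BJ)/def2-SVP in the gas phase. At B3LYP-D3(BJ)/def2-SVP in the gas phase, enthalpy in place of electronic energy moves the barrier, counted from the separated molecules, by 0.2 kcal/mol: the two values count as about the same.

Free energy is next on the board, with a barrier that comes to 34.1 kcal/mol above the separated molecules, in free energy (harmonic, 1 atm) at ωB97M-V/def2-TZVP//B3LYP-D3(BJ)/def2-SVP in the gas phase. The treatment of the low modes gives a barrier that comes to 34.7 kcal/mol above the separated molecules, in free energy (low modes after Grimme, 1 atm) at ωB97M-V/def2-TZVP//B3LYP-D3(BJ)/def2-SVP in the gas phase. A change of standard state gives a barrier that comes to 32.2 kcal/mol above the separated molecules, in free energy (harmonic, 1 M) at ωB97M-V/def2-TZVP//B3LYP-D3(BJ)/def2-SVP in the gas phase. Both changes at once give a barrier that comes to 32.8 kcal/mol above the separated molecules, in free energy (low modes after Grimme, 1 M) at ωB97M-V/def2-TZVP//B3LYP-D3(BJ)/def2-SVP in the gas phase.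

Now to where the step leads. The path ends with a reaction energy of -64.2 kcal/mol between the minima at the two ends of the path, in electronic energy at ωB97M-V/def2-TZVP//B3LYP-D3(BJ)/def2-SVP in the gas phase. The same minima show a reaction energy of -60.7 kcal/mol between the minima at the two ends of the path, in electronic energy at B3LYP-D3(BJ)/def2-SVP in the gas phase. The separated molecules give a reaction energy of -70.1 kcal/mol between the separate, relaxed molecules of the two sides, in electronic energy at ωB97M-V/def2-TZVP//B3LYP-D3(BJ)/def2-SVP in the gas phase. The blind forecast of -55.0 kcal/mol for the reaction energy in electronic energy between the separate, relaxed molecules of the two sides at ωB97M-V/def2-TZVP//B3LYP-D3(BJ)/def2-SVP in the gas phase lies 15.1 kcal/mol over the calculated value.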